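`C1CC1[NH2+:6][BH3-:1].CCC[N:7]=[CH2:4]`

A cyclopropyl group sits on N6 of the amine borane and a propyl group sits on N7 of the imine; the full step is `C1CC1[NH2+:6][BH3-:1].CCC[N:7]=[CH2:4]>>C1CC1[NH:6][BH2:1].CCC[NH:7][CH3:4]`. As drawn, from left to right, this step is a transfer of two hydrogens from an amine borane to an imine. N6 bears the three-membered ring, H6 and one further hydrogen, and it carries a formal positive charge. B1, bonded to N6, bears H1 and two further hydrogens and carries a formal negative charge. In the imine, C4 is a methylene end doubly bonded to N7, and N7 bears no hydrogen. H6 passes from N6 to N7: H6-N6 breaks and H6-N7 forms. H1 passes from B1 to C4: B1-H1 breaks and H1-C4 forms. In the same step, C4-N7 drops to a single bond. New in the products are a neutral boron-nitrogen species, in which N6 bears one hydrogen and B1 two, with no formal charge on either atom, and an amine, in which N7 bears the former H6 and C4 is a methyl carbon bearing the former H1. Barriers from the separated molecules, in electronic energy, in the gas phase, on geometries optimised at B3LYP-D3(BJ)/def2-SVP. Between B3LYP-D3(BJ)/def2-SVP and B3LYP-D3(BJ)/def2-TZVP this step's barrier moves by +4.4 kcal/mol: from 4.2 kcal/mol to 8.6 kcal/mol. In its class 122 steps are computed alike, median move +4.6 kcal/mol; the middle eight tenths reach from +4.1 kcal/mol to +5.8 kcal/mol: this step lies inside that span. For a next step of this class computed alike, add the class's median to its barrier at B3LYP-D3(BJ)/def2-SVP and allow 1.2 kcal/mol either way for the barrier at B3LYP-D3(BJ)/def2-TZVP: of the steps counted, eight of ten or more bear that out. The bare distance between this step's two barriers is 4.4 kcal/mol; the sum with the median is 8.8 kcal/mol, 0.2 kcal/mol the distance left: within the allowance. This step belongs to the 122 steps counted.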